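What barrier does `O[O:8][CH2:2][CH:7]=[C:5]=[O:1]>>O[O:8][C:5](=[O:1])[CH:7]=[CH2:2]` have under two kinds of calculation, and what do I allow for on a next step of its kind?

The bond to be made is O8-C5, and the bond to be broken is C2-O8. Sorted by what happens to the bonds, this step stands with steps that start from one molecule, from two public data sets, recomputed alike, in which likewise a carbon-oxygen bond forms, a carbon-oxygen bond breaks, a carbon-carbon single bond becomes a double bond and a carbon-carbon double bond becomes a single bond. Membership goes by the changing bonds and by which of them share an atom, not by what else the molecule bears; the largest member has 10 non-hydrogen atoms.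

The reactant is a ketene with a side chain: O1, C5 and C7 form the cumulated unit, with a double bond on each side of C5, and C7 bears one hydrogen and C2. C2 is a methylene carbon, and it carries the hydroperoxy group through O8; the hydrogen of that group stands on the unlabelled terminal oxygen. The carbon that receives O8 is C5, the central carbon of the ketene, which bears no hydrogen and lies two bonds from C2 through C7. C7-C5 drops to a single bond and C2-C7 rises to a double bond. The product is a peroxy acid: C5 now bears O1, O8 and C7, and C2 is the terminal methylene carbon of a vinyl group. At the saddle point four of the five labelled atoms form a ring, and the fifth lies outside it.

Gas phase, electronic energies, barriers from the minimum at the reactant end of the path; the geometries come from B3LYP-D3(BJ)/def2-SVP. 39.4 kcal/mol at B3LYP-D3(BJ)/def2-SVP, 42.7 kcal/mol at ωB97M-V/def2-TZVP: this step's barrier moves by +3.3 kcal/mol between the two. Eight of ten of the 302 steps of its class computed alike show a move between -1.5 kcal/mol and +4.4 kcal/mol, with a median of +0.7 kcal/mol: this step lies inside that span. A median move of +0.7 kcal/mol is less than the scatter around it: the allowance counts for more than the median; what carries over to a next step computed alike is the barrier at B3LYP-D3(BJ)/def2-SVP plus the class's median, with an allowance of 3.7 kcal/mol, as an estimate of the barrier at ωB97M-V/def2-TZVP: it held in eight of ten or more of these steps. Left as it stands, this step's 39.4 kcal/mol at B3LYP-D3(BJ)/def2-SVP lies 3.3 kcal/mol from its barrier at ωB97M-V/def2-TZVP; with the median added the sum reads 40.1 kcal/mol and misses by 2.6 kcal/mol: within the allowance. The 302 steps counted include this step.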